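What could the forecaster see, and what not? It had the two drawn structures, `C[C@](N)(O)/C(O)=C\N` and `C[C@@]1(N)[C@H](N)C1(O)O`, the list of bonds that change, and the method; no number of the calculation was before it. Read with labels, the step is `C[C@:4](N)([OH:6])/[C:8](O)=[CH:5]\N>>C[C@@:4]1(N)[C@H:5](N)[C:8]1(O)[OH:6]`. The hydroxyl oxygen O6 sits on C4, a carbon that also bears a methyl group and an amino group. C8 carries a hydroxyl group of its own and is drawn with a double bond to C5, which bears the second amino group. In the product a ring of three carbon atoms is drawn, and one of them holds two hydroxyl groups. C4-C5 forms, C8-O6 forms, and C4-O6 breaks.

The forecaster pictured one continuous motion in which the oxygen would swing across while the ring closed. It reasoned that the amino and methyl groups on C4 would support positive charge growing there as the oxygen left. The forecaster thought that the double bond would push electron density from C5 toward C4, and that the oxygen would then quench the charge arising at C8. Against this help, the forecaster argued that a carbon-oxygen bond had to be given up and a small ring built with poor overlap, with no surroundings to help separate charge, so the step should be costly, though it should stay below a full heterolysis. The forecaster judged that the energy balance between the two ends would give no push to either side, so the saddle point should lie midway. It reasoned that the breaking bond would be mostly gone while both new bonds were still long, and it expected the new carbon-oxygen contact to be the longer of the two.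

What has to be known first is the geometry of the saddle point, where the reacting atoms form a ring of four. How close have the two carbon atoms come? The optimised structure has C4-C5 at 2.46 Å at the transition state, to be set beside C4-C5 at 1.55 Å at the product end of the path. The blind forecast of 2.02 Å for C4-C5 at the transition state was 0.44 Å too short. And where is the migrating oxygen relative to its new carbon? There the calculation finds C8-O6 at 1.68 Å, against C8-O6 at 1.38 Å at the product end of the path. On this second distance, the blind forecast of 2.10 Å for C8-O6 at the transition state was 0.42 Å too long. The bond being given up is the remaining length to ask about: C4-O6 at the transition state, 2.35 Å, is longer than C8-O6, 1.68 Å.

Lengths alone do not say how far each bond has changed, and a convention is needed for that: the charges are IAO charges and the bond orders are of Wiberg's kind, in the IAO basis, at B3LYP-D3(BJ)/def2-SVP. By that count, C4-O6 has made 95% of its change in bond order at the transition state, while C8-O6 has made 55% of its change in bond order. For the carbon-carbon bond, C4-C5 has made 13% of its change in bond order. Where does that leave the saddle point along the path as a whole? On average the three forming and breaking bonds stand at 54% of their change in bond order. As to its position, the blind forecast that the transition state would be central holds: the saddle point is central.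

How high is the climb, and counted how? The convention: unless something else is named, an energy here is an electronic energy at ωB97M-V/def2-TZVP on geometries from B3LYP-D3(BJ)/def2-SVP in the gas phase, and a barrier is counted from the minimum at the reactant end of the path. The two ends of the path are separated by a reaction energy of 11.6 kcal/mol in electronic energy between the minima at the two ends of the path at ωB97M-V/def2-TZVP//B3LYP-D3(BJ)/def2-SVP in the gas phase. At this level the step comes out more uphill than the even energy balance that the forecaster expected. For the saddle point itself the computed result is a barrier of 59.3 kcal/mol in electronic energy above the minimum at the reactant end of the path at ωB97M-V/def2-TZVP//B3LYP-D3(BJ)/def2-SVP in the gas phase. The blind forecast of 46.0 kcal/mol for the barrier in electronic energy above the minimum at the reactant end of the path at ωB97M-V/def2-TZVP//B3LYP-D3(BJ)/def2-SVP in the gas phase was 13.3 kcal/mol too low.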